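Look at what the forecaster could see: the structures, the bonds that change, the level and the medium. It saw no number of the calculation. You stand in the same place now, so take the step as drawn: `CO[CH:4]=[C:8]=O.CC[C:7](C)=[C:6]=O>>CC[C@:7]1(C)[C:8](=O)[C@H:4](OC)[C:6]1=O`. The step drawn here, read from left to right, is a [2+2] cycloaddition of two ketenes to a cyclobutane-1,3-dione. Partner A is `CO[CH:4]=[C:8]=O`, which bears C4 and C8, and partner B is `CC[C:7](C)=[C:6]=O`, which bears C6 and C7.

Read the labels with me. C4 carries the methoxy group and a hydrogen, and it is double-bonded to C8, the carbonyl carbon of partner A. C7 carries a methyl and an ethyl group, and it is double-bonded to C6, the carbonyl carbon of partner B. Two bonds form, C4-C6 and C8-C7. C4-C8 and C7-C6 each drop to a single bond. The product is a four-membered ring with two carbonyl groups.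

What would you reason from these drawings alone? The forecaster mistakenly reasoned that the methoxy group would make C4 the most nucleophilic carbon present; in fact that group pushes π density towards the far carbon, C8, and C4 owes its nucleophilicity to the ketene's own polarisation. It expected C6 to be the natural electrophile, and it thought C4-C6 should lead. The forecaster expected C8-C7 to lag, with two alkyl groups on C7 and a carbonyl carbon C8 deactivated by the neighbouring methoxy group. The forecaster pictured a stretched single bond at C4-C6 and a long gap at C8-C7. The forecaster concluded that one bond advanced and the other just starting would put the transition state near the middle of the path. For the barrier, the forecaster reasoned that the methoxy group on C4 would help and that the two alkyl groups on C7 would hurt. It judged that a balance of the two would give the height of the pass.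

Now leave the drawings and turn to the calculation. What do the forming bonds look like at the saddle point? The optimised structure has C4-C6 measuring 1.75 Å at the transition state. The forecast of 1.85 Å for C4-C6 was 0.10 Å too long, which counts as a hit. What about the other new bond? Here the calculation has C8-C7 measuring 2.90 Å. The forecast of 2.60 Å for C8-C7 was 0.30 Å too short. For scale, the finished ring has C4-C6 measuring 1.55 Å at the product end of the path and C8-C7 measuring 1.55 Å.

How far have the bonds come, then? You need a convention for that: the charges are IAO charges and the bond orders are of Wiberg's kind, in the IAO basis, at B3LYP-D3(BJ)/def2-SVP. The two forming bonds show a bond order of 0.61 for C4-C6 at the transition state and a bond order of 0.09 for C8-C7. The two old ketene bonds show a bond order of 1.23 for C4-C8 and a bond order of 1.48 for C7-C6. C4-C6 stands at 67% of its change in bond order, and C8-C7 stands at 10% of its change in bond order. The two forming bonds have made 38% of their change in bond order on average. The blind forecast that the transition state would be central does not hold: this is an early transition state.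

Which way does the charge run? Partner A has given up 0.38 e of charge at the transition state, and partner B has taken up 0.38 e of charge at the transition state. On the atoms, start with a charge of -0.16 e on C4 at the reactant end of the path, then take a charge of -0.03 e on C4 at the transition state. Its new neighbour has a charge of 0.40 e on C6 at the reactant end of the path, then a charge of 0.26 e on C6 at the transition state. And the frontier orbitals? The gap from the HOMO of partner A to the LUMO of partner B at B3LYP-D3(BJ)/def2-SVP, 5.4 eV, is larger than the gap from the HOMO of partner B to the LUMO of partner A at B3LYP-D3(BJ)/def2-SVP, 4.3 eV.

Now for the energies. The level is ωB97M-V/def2-TZVP//B3LYP-D3(BJ)/def2-SVP in the gas phase and the energies are given in free energy (harmonic, 1 M), unless something else is named; a barrier is counted from the complex of the two partners. What does it cost to bend the partners? The electronic distortion energy of partner A at B3LYP-D3(BJ)/def2-SVP in the gas phase, 9.7 kcal/mol, is smaller than that of partner B, 29.0 kcal/mol. Against that stands an electronic interaction energy of -25.8 kcal/mol between the two distorted partners at the transition state at B3LYP-D3(BJ)/def2-SVP in the gas phase. The step as a whole has a reaction energy in free energy (harmonic, 1 M) between the minima at the two ends of the path at ωB97M-V/def2-TZVP//B3LYP-D3(BJ)/def2-SVP in the gas phase that comes to -26.1 kcal/mol.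

So how high is the pass? One figure is a 13.0 kcal/mol barrier in electronic energy above the separated molecules at B3LYP-D3(BJ)/def2-SVP in the gas phase. The figure to weigh is a 25.4 kcal/mol barrier in free energy (harmonic, 1 M) above the complex of the two partners at ωB97M-V/def2-TZVP//B3LYP-D3(BJ)/def2-SVP in the gas phase. The blind forecast of 23.0 kcal/mol for the barrier in free energy (harmonic, 1 M) above the complex of the two partners at ωB97M-V/def2-TZVP//B3LYP-D3(BJ)/def2-SVP in the gas phase was 2.4 kcal/mol too low.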